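Two bonds have to be made in `CC/[CH:5]=[N+:1](/C)[O-:6].O=C1OC[CH:7]=[CH:2]1>>CC[C@H:5]1[N:1](C)[O:6][C@H:7]2COC(=O)[C@@H:2]12`: C5-C2 and O6-C7. Nothing drawn breaks outright. C5-N1 drops to a single bond. C2-C7 drops to a single bond.

The step drawn here, read from left to right, is a 1,3-dipolar cycloaddition of a nitrone to an alkene.

Now I read the left side atom by atom. C5 carries an ethyl group and one hydrogen. N1 carries a methyl group and the formal positive charge. O6 carries the formal negative charge. So the chain C5, N1, O6 is the dipole, with N1 as its middle atom.

The other molecule is a five-membered ring with an ester group built into it. Its carbon-carbon double bond is C2-C7. C2 stands beside the carbonyl carbon. C7 stands beside the ring methylene. I join C5 to C2 and O6 to C7. Now the atoms C5, N1, O6, C7 and C2 close a new ring. I count the drawn product separately: it holds two five-membered rings, and they share one edge. The ethyl group stays on C5. The methyl group stays on N1. The ester group stays in its ring.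

That settles the structures. What I cannot read off them is the energy along the way and the position of the top. So I turn to the calculation, and I fix its terms. What follows is electronic energy at B3LYP-D3(BJ)/def2-SVP in the gas phase, with each barrier counted from the complex of the two partners, wherever nothing else is named. By bond order is meant the Wiberg bond order in the IAO basis, by charge the IAO charge. I follow the exo transition state. The path has a single stage.

What stands at the start of the stretch, for C5 and C2, and for O6 and C7? Once 4% of the stretch of the path in which the bonds change lies behind, the electronic energy at B3LYP-D3(BJ)/def2-SVP in the gas phase has come to 3.2 kcal/mol above the complex of the two partners; C5-C2 measures 2.88 Å (bond order 0.04), O6-C7 measures 2.52 Å (0.07).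

Now the top. Where does the transition state lie? The transition state lies at 57% of the stretch of the path in which the bonds change. How far have the bond changes come there? Judged by how far the bond changes have come at the transition state, 42% on average (under 40% early, over 60% late), the transition state is central; the per cent of the stretch says where it lies on the way, which is another measure. I read C5-C2 and O6-C7 at that place: once 57% of the stretch of the path in which the bonds change lies behind, the electronic energy at B3LYP-D3(BJ)/def2-SVP in the gas phase has come to 14.4 kcal/mol above the complex of the two partners; C5-C2 measures 2.24 Å (bond order 0.36), O6-C7 measures 1.97 Å (0.43).

At 57% of that stretch the path is not yet at its end: the energy there lies 30.6 kcal/mol above the minimum at the product end of the path. The step has a -16.2 kcal/mol reaction energy between the minima at the two ends of the path, in electronic energy at B3LYP-D3(BJ)/def2-SVP in the gas phase.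

How high is the barrier? The step carries a 14.4 kcal/mol barrier above the complex of the two partners, in electronic energy at B3LYP-D3(BJ)/def2-SVP in the gas phase. Beside it stands a 17.0 kcal/mol barrier above the complex of the two partners, in electronic energy at ωB97M-V/def2-TZVP//B3LYP-D3(BJ)/def2-SVP in the gas phase.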